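Which bonds form and which break in `CS[C:2](=[S:7])[O:6][CH2:9][CH2:4]C1CCC1>>CS[C:2]([SH:7])=[O:6].C1CC([CH:4]=[CH2:9])C1`, read from the structures alone?

The left side is one molecule, the xanthate ester `CS[C:2](=[S:7])[O:6][CH2:9][CH2:4]C1CCC1`. A methylthio group sits on C2, which bears the thione sulfur S7 and is bonded through O6 to the methylene carbon C9. The neighbouring carbon C4 carries H4, one further hydrogen and a cyclobutyl ring. The right side is two molecules. In `CS[C:2](=[O:6])[SH:7]`, C2 is a carbonyl carbon with O6 as its carbonyl oxygen, and S7 is the sulfur of a thiol group. The second molecule, `[CH2:9]=[CH:4]C1CCC1`, is vinylcyclobutane, with C9 as the terminal methylene of the alkene and the ring on C4. As drawn, from left to right, this step is a Chugaev elimination.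

One bond is new on the product side: H4-S7. Two bonds are gone: H4-C4 and C9-O6. The hydrogen H4 is now bonded to sulfur, and the oxygen O6 has lost its bond to the alkyl chain. C4-C9 rises to a double bond, O6-C2 rises to a double bond, and C2-S7 drops to a single bond. At the transition state, H4, C4, C9, O6, C2 and S7 form a ring of six atoms. No atom on either side carries a formal charge.

The two reaction energies told here are taken between the separate, relaxed molecules of the two sides, as the product side's energy less the reactant side's; the class is one in which one molecule becomes two; a single level serves throughout, B3LYP-D3(BJ)/def2-SVP in the gas phase, for geometries and harmonic frequencies too. This step's reaction energy: 14.6 kcal/mol in electronic energy, 9.2 kcal/mol with zero-point energy; the correction is -5.4 kcal/mol. Splitting one molecule into two turns some vibrations into free motion; each vibration holds zero-point energy even at absolute zero, and the product side carries less of that energy. Over 8,144 computed steps of every class in which one molecule becomes two (up to 24 non-hydrogen atoms), the median of the corrections is -3.8 kcal/mol and four in five fall between -5.0 kcal/mol and -2.4 kcal/mol; where no class is known, take 3.8 kcal/mol off the electronic reaction energy and keep a margin of 1.4 kcal/mol. The 152 steps counted for this class have their median correction at -5.0 kcal/mol, and four in five of the corrections lie between -5.5 kcal/mol and -4.5 kcal/mol; this step lies inside that range. On a further step of the class the estimate of the reaction energy with zero-point energy is its electronic reaction energy less 5.0 kcal/mol, give or take 0.5 kcal/mol, as far as that range reaches from the median; what the margin covers is the correction's spread, not the error of a reaction energy. On this step the coarser rule gives 10.8 kcal/mol against 9.2 kcal/mol computed: 1.6 kcal/mol apart, outside the coarser rule's margin of 1.4 kcal/mol. With the class's median instead, 14.6 kcal/mol less 5.0 kcal/mol makes 9.6 kcal/mol, 0.4 kcal/mol away from the computed 9.2 kcal/mol, inside the class's margin of 0.5 kcal/mol; of the two the class's rule lands nearer.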